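The forecaster thought of the tether as soon as the two structures came up. Those structures, for my own later use: `c1cc([C:9](COC/[CH:7]=[CH:1]/[CH:6]=[CH2:4])=[CH2:2])co1>>c1cc([C@@:9]23COC[C@H:7]2[CH:1]=[CH:6][CH2:4][CH2:2]3)co1`.

The step drawn here, read from left to right, is an intramolecular Diels-Alder reaction.

Reading the left side: C4, C6, C1 and C7 make a four-carbon chain with C4-C6 and C1-C7 drawn double. C7 carries a methylene, then the oxygen, then a second methylene that leads to C9. C9 carries a furan ring and is drawn double to C2, a methylene end. On the right side, C4-C2 and C7-C9 are the two new bonds. C6-C1 rises to a double bond. C4-C6, C1-C7 and C2-C9 each drop to a single bond. The product is a six-membered carbon ring fused to a five-membered ring holding the oxygen. C9 is now a quaternary carbon.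

Back to the forecaster's line of thought. The forecaster reasoned that the alkene at C9 had no strongly withdrawing group. It thought the furan ring would conjugate only weakly with that double bond. The step should then rest on the help of the tether and pay the ordinary price of a concerted cycloaddition. The new quaternary carbon at C9 and the trans ring fusion were expected to add to that price, which would put the barrier toward the top of what such intramolecular cases need.

For the geometry, the forecaster reasoned that C4-C2 should be well along because it joins two unsubstituted terminal carbons. It reasoned that C7-C9 should stay noticeably longer because C9 carries the furan ring and turns quaternary. The forecaster pictured both bonds partly formed and concluded that the transition state would be central.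

Now the calculation. What follows is electronic energy at ωB97M-V/def2-TZVP on geometries from B3LYP-D3(BJ)/def2-SVP in the gas phase wherever nothing else is named, with each barrier counted from the reactant at its lowest located minimum.

How high is the climb? The barrier in electronic energy above the reactant at its lowest located minimum in the gas phase, always with the saddle point and the minima on both sides as optimised at B3LYP-D3(BJ)/def2-SVP, comes to 20.7 kcal/mol at B3LYP-D3(BJ)/def2-SVP, 23.7 kcal/mol at B3LYP-D3(BJ)/def2-TZVP, 25.2 kcal/mol at M06-2X/def2-TZVP, 26.2 kcal/mol at ωB97X-D/6-311+G(d,p) and 25.6 kcal/mol at ωB97M-V/def2-TZVP. The blind forecast of 28.0 kcal/mol for the barrier in electronic energy above the reactant at its lowest located minimum at ωB97M-V/def2-TZVP//B3LYP-D3(BJ)/def2-SVP in the gas phase came out 2.4 kcal/mol too high.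

Next question: what does the medium change? Going from the gas phase to the SMD (solvation model based on density) continuum model of acetonitrile at B3LYP-D3(BJ)/def2-SVP, in electronic energy, moves the barrier, counted from the reactant at its lowest located minimum, by 0.1 kcal/mol, which counts as about the same. On the toluene side, going from the gas phase to the SMD (solvation model based on density) continuum model of toluene at B3LYP-D3(BJ)/def2-SVP, in electronic energy, moves the barrier, counted from the reactant at its lowest located minimum, by 0.2 kcal/mol, which counts as about the same. The step as a whole comes with a -30.5 kcal/mol reaction energy in electronic energy between the separate, relaxed molecules of the two sides at ωB97M-V/def2-TZVP//B3LYP-D3(BJ)/def2-SVP in the gas phase.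

Back to the structure at the top of the climb. The path runs in one stage. The ring fusion at the saddle point is trans.

Take the terminal bond. The optimised saddle point has C4-C2 at 2.20 Å at the transition state. The forecast of 2.12 Å for C4-C2 came out 0.08 Å too short, which counts as a hit.

Then the bond at the quaternary carbon, which the same structure puts at C7-C9 at 2.30 Å. The forecast of 2.40 Å for C7-C9 came out 0.10 Å too long, which counts as a hit.

For scale, the finished rings have C4-C2 at 1.56 Å at the product end of the path and C7-C9 at 1.56 Å.

How far have the bonds come? For that question, the charges are IAO charges and the bond orders are of Wiberg's kind, in the IAO basis, at B3LYP-D3(BJ)/def2-SVP. The two new bonds stand at C4-C2 with a bond order of 0.41 at the transition state and C7-C9 with a bond order of 0.27. Along the diene chain the saddle point has C6-C1 with a bond order of 1.37, C4-C6 with a bond order of 1.49 and C1-C7 with a bond order of 1.50. The alkene end has C2-C9 with a bond order of 1.45.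

Counted as progress, C4-C2 has covered 41% of the way to its product bond order. Likewise, C7-C9 has covered 29% of the way to its product bond order. The two forming bonds have made 35% of their change in bond order on average. The blind forecast that the transition state would be central does not hold: this is an early transition state.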